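`[CH3:7][CH3:2].[H]/[N:4]=[CH:1]/N(N)N`

Ethane has only hydrogens and each other at its reacting carbons C2 and C7, while in the second molecule C1 carries one hydrogen and a nitrogen with two amino groups on it, and N4 carries one hydrogen: `[CH3:7][CH3:2].[H]/[N:4]=[CH:1]/N(N)N>>[CH2:7]=[CH2:2].NN(N)[CH2:1][NH2:4]`. The class of this step gathers steps that start from two molecules, drawn from a public data set and recomputed alike, in each of which, as here, a carbon-hydrogen bond forms, a hydrogen-nitrogen bond forms, two carbon-hydrogen bonds break, a carbon-carbon single bond becomes a double bond and a carbon-nitrogen double bond becomes a single bond. The sorting looks at the changing bonds and at which of them share an atom, at nothing beyond in the molecules; the members hold up to 9 non-hydrogen atoms.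

Reading the labels across the arrow, each carbon of ethane gives up one hydrogen, and the two hydrogens go to the two ends of the carbon-nitrogen double bond. H2 passes from C2 to C1: C2-H2 breaks and H2-C1 forms. H7 passes from C7 to N4: C7-H7 breaks and H7-N4 forms. In the same step C2-C7 rises to a double bond and C1-N4 drops to a single bond. At the saddle point the reacting atoms H7, C7, C2, H2, C1 and N4 form a ring of six atoms. The nitrogen with the two amino groups stands directly on C1, one bond from the reacting atoms. What comes out is ethene, with its new double bond between C2 and C7, and a saturated chain in which C1 now bears two hydrogens and N4 is an amino group.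

Counted from the separated molecules: electronic energies, gas phase, geometries from B3LYP-D3(BJ)/def2-SVP throughout. The barrier of this step: 61.3 kcal/mol at M06-2X/def2-TZVP; 62.5 kcal/mol at ωB97M-V/def2-TZVP; the move, +1.2 kcal/mol. Its class, 54 steps computed alike, has a median of +1.1 kcal/mol for that change, with eight of ten from +0.3 kcal/mol to +1.8 kcal/mol: this step lies inside that span. For a next step of this class computed alike, add the class's median to its barrier at M06-2X/def2-TZVP and allow 0.8 kcal/mol either way for the barrier at ωB97M-V/def2-TZVP: of the steps counted, eight of ten or more bear that out. Two distances for this step: 1.2 kcal/mol between its barriers at M06-2X/def2-TZVP and at ωB97M-V/def2-TZVP as they stand, 0.1 kcal/mol once the median is added (62.4 kcal/mol): the latter is within the allowance. The 54 steps counted include this step.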